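`CC(C)[O-:9].CC1(C)[CH2:1][O:7]1`

Two bonds change here. O9-C1 forms. C1-O7 breaks. I read that straight off the drawing, `CC(C)[O-:9].CC1(C)[CH2:1][O:7]1>>CC(C)[O:9][CH2:1]C(C)(C)[O-:7]`.

I look at the partners. O9 is the charged oxygen of `CC(C)[O-]`. C1 is the methylene carbon in the three-membered ring of `CC1(C)[CH2:1][O:7]1`. O7 is the ring oxygen. Its other ring neighbour carries two methyl groups. When the ring opens, the negative charge ends up on O7, as drawn in `CC(C)OCC(C)(C)[O-]`.

One saddle point, then. But how high is it? And which number do I mean when I say the barrier? What happens to it when the kind of energy changes, or the level, or the medium?

I fix a convention before anything else: energies are given in electronic energy at ωB97M-V/def2-TZVP//B3LYP-D3(BJ)/ma-def2-SVP (with p functions on hydrogen) in a conductor-like polarizable continuum model of methanol, unless something else is named, and a barrier is counted from the separated molecules; the geometries were optimised in that medium too.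

With that settled, the calculation gives a barrier of 11.2 kcal/mol in electronic energy above the separated molecules at ωB97M-V/def2-TZVP//B3LYP-D3(BJ)/ma-def2-SVP (with p functions on hydrogen) in a conductor-like polarizable continuum model of methanol.

Now I walk through the kinds of energy. Zero-point energy comes next: going from electronic energy to electronic energy with zero-point energy at B3LYP-D3(BJ)/ma-def2-SVP (with p functions on hydrogen) in a conductor-like polarizable continuum model of methanol moves the barrier, counted from the separated molecules, by 0.1 kcal/mol, which counts as about the same. Then enthalpy: going from electronic energy to enthalpy at B3LYP-D3(BJ)/ma-def2-SVP (with p functions on hydrogen) in a conductor-like polarizable continuum model of methanol moves the barrier, counted from the separated molecules, by 0.3 kcal/mol, which counts as about the same.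

Free energy is the next station. Here I find a barrier of 21.6 kcal/mol in free energy (harmonic, 1 atm) above the separated molecules at ωB97M-V/def2-TZVP//B3LYP-D3(BJ)/ma-def2-SVP (with p functions on hydrogen) in a conductor-like polarizable continuum model of methanol. I treat the low modes the other way and get a barrier of 22.9 kcal/mol in free energy (low modes after Grimme, 1 atm) above the separated molecules at ωB97M-V/def2-TZVP//B3LYP-D3(BJ)/ma-def2-SVP (with p functions on hydrogen) in a conductor-like polarizable continuum model of methanol.

The standard state is still open. It is the reference concentration at which every dissolved species is counted, in place of the reference pressure of a gas. With that change made, the harmonic value is a barrier of 19.7 kcal/mol in free energy (harmonic, 1 M) above the separated molecules at ωB97M-V/def2-TZVP//B3LYP-D3(BJ)/ma-def2-SVP (with p functions on hydrogen) in a conductor-like polarizable continuum model of methanol. The other treatment of the low modes yields a barrier of 21.0 kcal/mol in free energy (low modes after Grimme, 1 M) above the separated molecules at ωB97M-V/def2-TZVP//B3LYP-D3(BJ)/ma-def2-SVP (with p functions on hydrogen) in a conductor-like polarizable continuum model of methanol.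

Same saddle point all along. Now I hold the geometries and change the level. What does each one say? Side by side, keeping the structures of the saddle point and of the minima on both sides as B3LYP-D3(BJ)/ma-def2-SVP (with p functions on hydrogen) gave them, the barrier in electronic energy above the separated molecules in a conductor-like polarizable continuum model of methanol is 11.2 kcal/mol at B3LYP-D3(BJ)/ma-def2-SVP (with p functions on hydrogen), 8.8 kcal/mol at B3LYP-D3(BJ)/def2-TZVP, 11.2 kcal/mol at PBE0-D3(BJ)/def2-TZVP and 11.2 kcal/mol at ωB97M-V/def2-TZVP.

The medium is what remains. I start with the one the geometries belong to: going from the gas phase to a conductor-like polarizable continuum model of methanol at B3LYP-D3(BJ)/ma-def2-SVP (with p functions on hydrogen), both on the geometries optimised in a conductor-like polarizable continuum model of methanol, in electronic energy, raises the barrier, counted from the separated molecules, by 16.5 kcal/mol. For the second medium, going from the gas phase to a conductor-like polarizable continuum model of dichloromethane at B3LYP-D3(BJ)/ma-def2-SVP (with p functions on hydrogen), both on the geometries optimised in a conductor-like polarizable continuum model of methanol, in electronic energy, raises the barrier, counted from the separated molecules, by 14.9 kcal/mol. For the third, going from the gas phase to a conductor-like polarizable continuum model of water at B3LYP-D3(BJ)/ma-def2-SVP (with p functions on hydrogen), both on the geometries optimised in a conductor-like polarizable continuum model of methanol, in electronic energy, raises the barrier, counted from the separated molecules, by 16.8 kcal/mol.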